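At the reactant end of the path stand two molecules, and the labelled reaction is `C1COC([C:2]#[N+:4][S-:7])O1.Fc1cc(F)cc([C:9]#[N:8])c1>>Fc1cc(F)cc(-[c:9]2[s:7][n:4][c:2](C3OCCO3)[n:8]2)c1`. The step drawn here, read from left to right, is a 1,3-dipolar cycloaddition of a nitrile sulfide to a cyano group. The sulfur-containing molecule is built on a chain of three atoms, C2, N4 and S7, drawn with a triple bond between C2 and N4, a positive formal charge on N4 and a negative formal charge on S7. This molecule also carries a saturated five-membered ring with two oxygen atoms. That ring is attached to C2. The other molecule is a benzene ring with a cyano group and two fluorine atoms, each fluorine meta to the cyano group. Its cyano group consists of C9 and N8, joined by a triple bond, and C9 is the atom attached to the benzene ring.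

Two bonds form, C2-N8 and S7-C9. Each joins an end of the chain to an end of the cyano group: C2 meets N8, and S7 meets C9. The drawn product contains a new five-membered ring. Its atoms run C9, S7, N4, C2 and N8, and N8 closes the circuit back to C9. N4 and S7 carry no formal charge in the drawn product. C2-N4 and N8-C9, both drawn triple on the left, stand as ring bonds on the right. The oxygen-containing ring remains on C2, and the fluorinated benzene ring remains on C9.

Unless something else is named, barriers are counted from the complex of the two partners and given in electronic energy, in the gas phase, at B3LYP-D3(BJ)/def2-SVP. By bond order is meant the Wiberg bond order in the IAO basis, by charge the IAO charge. The pairs to watch are C2 with N8 and S7 with C9. 24% into the stretch of the path in which the bonds change, the electronic energy at B3LYP-D3(BJ)/def2-SVP in the gas phase stands at 10.6 kcal/mol above the complex of the two partners; C2-N8 is 2.19 Å long (bond order 0.20), S7-C9 is 2.70 Å long (0.19). Where does the transition state lie? The transition state is reached at 31% of the stretch of the path in which the bonds change. How high is the barrier? The calculation gives an 11.0 kcal/mol barrier above the complex of the two partners, in electronic energy at B3LYP-D3(BJ)/def2-SVP in the gas phase. Beside it stands a 13.3 kcal/mol barrier above the complex of the two partners, in electronic energy at ωB97M-V/def2-TZVP//B3LYP-D3(BJ)/def2-SVP in the gas phase. How far have the two forming bonds come at this saddle point? At the transition state the two forming bonds stand, on average, at 21% of their change in bond order; under 40% counts as early and over 60% as late, so it is early; the per cent of the stretch measures something else, the place on the way. The path runs in one stage.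

The next look goes to the same pairs, C2 with N8 and S7 with C9. 76% into the stretch of the path in which the bonds change, the electronic energy at B3LYP-D3(BJ)/def2-SVP in the gas phase stands at 20.5 kcal/mol below the complex of the two partners; C2-N8 is 1.46 Å long (bond order 1.07), S7-C9 is 2.19 Å long (0.81). From the point at 76% of that stretch the energy has 27.8 kcal/mol yet to fall to the minimum at the product end of the path. The step as a whole has a reaction energy of -48.3 kcal/mol between the minima at the two ends of the path, in electronic energy at B3LYP-D3(BJ)/def2-SVP in the gas phase.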